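Both reactions start from the diene `C=CC=C`. Its partners are the imines `C/[N:6]=[CH:2]/C1OCCO1` and `C/[N:6]=[CH:2]/C1CC1`, each with a methyl group on N6 and a ring on C2. The reaction of the 1,3-dioxolan-2-yl member is drawn as `[CH2:3]=[CH:7][CH:4]=[CH2:1].C/[N:6]=[CH:2]/C1OCCO1>>C[N:6]1[CH2:1][CH:4]=[CH:7][CH2:3][C@@H:2]1C1OCCO1`. Two bonds form, C3-C2 and C1-N6, and a ring of six atoms closes. C3-C7, C4-C1 and C2-N6 each drop to a single bond, while C7-C4 rises to a double bond. The cyclopropyl member is drawn as `[CH2:3]=[CH:7][CH:4]=[CH2:1].C/[N:6]=[CH:2]/C1CC1>>C[N:6]1[CH2:1][CH:4]=[CH:7][CH2:3][C@@H:2]1C1CC1`. The two differ in one group: the ring on C2, an atom that gains a bond.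

From the structures alone, one would expect the diene to donate into the empty orbital of the imine. The forecaster reasoned that a group on C2 pulling density out of the carbon-nitrogen double bond should ease the addition. The carbon with two oxygens in the 1,3-dioxolan-2-yl group was thought to pull density through its bonds. The cyclopropyl group should act as a donor and should make C2 less electrophilic. The forecaster expected the 1,3-dioxolan-2-yl member to have the lower barrier, and it guessed a size for the gap.

What follows is electronic energy at ωB97M-V/def2-TZVP on geometries from B3LYP-D3(BJ)/def2-SVP in the gas phase, with each barrier counted from the separated molecules, wherever nothing else is named. The members are compared by their endo transition states, and the exo ones are left out. The blind forecast that the 1,3-dioxolan-2-yl member would have the lower barrier holds: the barrier in electronic energy above the separated molecules at ωB97M-V/def2-TZVP//B3LYP-D3(BJ)/def2-SVP in the gas phase for the cyclopropyl member, 28.2 kcal/mol, is higher than that for the 1,3-dioxolan-2-yl member, 25.8 kcal/mol. On the size of the difference, the blind forecast of 2.0 kcal/mol for the gap by which the 1,3-dioxolan-2-yl member would lie below the other, both barriers taken in electronic energy above the separated molecules at ωB97M-V/def2-TZVP//B3LYP-D3(BJ)/def2-SVP in the gas phase, came out 0.4 kcal/mol too small, which counts as a hit. From one member to the other, the barrier in electronic energy above the separated molecules at ωB97M-V/def2-TZVP//B3LYP-D3(BJ)/def2-SVP in the gas phase of the cyclopropyl member lies 2.4 kcal/mol above that of the 1,3-dioxolan-2-yl member. For comparison, the barrier in electronic energy above the separated molecules at B3LYP-D3(BJ)/def2-SVP in the gas phase for the 1,3-dioxolan-2-yl member, 18.2 kcal/mol, is lower than that for the cyclopropyl member, 22.3 kcal/mol.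

For the transition states, the bond orders are of Wiberg's kind, in the IAO basis and the charges are IAO charges, at B3LYP-D3(BJ)/def2-SVP. The group stands on C2, and C3-C2 is the new bond at that atom. There, C3-C2 at the transition state of the cyclopropyl member, 2.25 Å, is longer than that bond at the transition state of the 1,3-dioxolan-2-yl member, 2.14 Å. The other new bond, C1-N6, closes the ring at the atom joined to C2. For this bond, C1-N6 at the transition state of the 1,3-dioxolan-2-yl member, 2.15 Å, is longer than that bond at the transition state of the cyclopropyl member, 2.00 Å. Within the 1,3-dioxolan-2-yl member, C3-C2 and C1-N6 are about equally far along at the transition state of the 1,3-dioxolan-2-yl member. Along the path, the transition state of the 1,3-dioxolan-2-yl member is early, and the transition state of the cyclopropyl member is central. At the product end of the step, the reaction energy in electronic energy between the separate, relaxed molecules of the two sides at ωB97M-V/def2-TZVP//B3LYP-D3(BJ)/def2-SVP in the gas phase for the cyclopropyl member, -32.5 kcal/mol, is higher than that for the 1,3-dioxolan-2-yl member, -35.5 kcal/mol.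

The atom that carries the group comes next, back at the transition states: the charge on C2 at the transition state of the cyclopropyl member, 0.03 e, is more positive than that at the transition state of the 1,3-dioxolan-2-yl member, -0.02 e. Its partner in the new bond shows a contrast as well: the charge on C3 at the transition state of the cyclopropyl member, -0.32 e, is more negative than that at the transition state of the 1,3-dioxolan-2-yl member, -0.29 e. At the diene end of the other new bond, the charge on C1 at the transition state of the 1,3-dioxolan-2-yl member, -0.19 e, and that at the transition state of the cyclopropyl member, -0.18 e, are about the same. At the nitrogen, the charge on N6 at the transition state of the 1,3-dioxolan-2-yl member, -0.29 e, is more negative than that at the transition state of the cyclopropyl member, -0.25 e. And the charge on N6 at the transition state, how does it go with the barrier?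

In this pair the lower barrier in electronic energy above the separated molecules at ωB97M-V/def2-TZVP//B3LYP-D3(BJ)/def2-SVP in the gas phase goes with the more negative charge on N6 at the transition state.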